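Bonds first, in `C[C:1]1(C)[CH:2]=[CH:7][C:9](c2cccc([N+](=O)[O-])c2)=[CH:5][S:8]1>>C[C:1](C)=[CH:2]/[CH:7]=[C:9](/c1cccc([N+](=O)[O-])c1)[CH:5]=[S:8]`. S8-C1 has to break, and nothing new has to be made between atoms that start apart. That is my starting point, and I commit to it.

Now I read the left-hand side. The ring has six atoms. S8 is joined to C1 and to C5. C1 is a saturated carbon with two methyl groups, and it is bonded to C2. C2 is double-bonded to C7. C7 is joined to C9, and C9 is double-bonded to C5. C2, C7 and C5 each carry one hydrogen. C9 carries the nitrophenyl ring.

Now the right-hand side. C1-C2 rises to a double bond. C7-C9 rises to a double bond. S8-C5 rises to a double bond. C2-C7 drops to a single bond. C9-C5 drops to a single bond. C1 keeps its two methyl groups, and C9 keeps the nitrophenyl ring. S8 has two carbon neighbours on the left and one on the right, C5. Of the six ring bonds, five stay as connections on both sides of the arrow. I have the drawn changes now.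

As drawn, from left to right, this step is a six-electron ring opening of a 2H-thiopyran, in which the bond from sulfur to the saturated ring carbon breaks, to an open-chain thiocarbonyl compound with a cis middle double bond.

Next I fix my terms for the path. Barriers are counted from the minimum at the reactant end of the path; unless something else is named they are given in electronic energy, in the gas phase, at B3LYP-D3(BJ)/def2-SVP. By bond order is meant the Wiberg bond order in the IAO basis.

The bond to watch is S8-C1. At 26% of the stretch of the path in which the bonds change the electronic energy at B3LYP-D3(BJ)/def2-SVP in the gas phase is 14.4 kcal/mol above the minimum at the reactant end of the path, with S8-C1 at 2.23 Å (bond order 0.77).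

I stay with the breaking bond. Where does S8-C1 reach the middle of its change? S8-C1 reaches half of its change at 52% of the stretch of the path in which the bonds change.

Now I need the saddle point. Where does the transition state lie? The transition state comes at 73% of that stretch.

How far has the bond change come there? Judged by how far the bond change has come at the transition state, 78% (under 40% early, over 60% late), the transition state is late; the per cent of the stretch says where it lies on the way, which is another measure.

How high does the transition state stand? The calculation gives a barrier in electronic energy above the minimum at the reactant end of the path at B3LYP-D3(BJ)/def2-SVP in the gas phase that comes to 23.8 kcal/mol. Beside it stands a barrier in electronic energy above the minimum at the reactant end of the path at ωB97M-V/def2-TZVP//B3LYP-D3(BJ)/def2-SVP in the gas phase that comes to 31.9 kcal/mol.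

The path runs in one stage.

I look at S8 and C1 once more. At 99% of the stretch of the path in which the bonds change the electronic energy at B3LYP-D3(BJ)/def2-SVP in the gas phase is 22.8 kcal/mol above the minimum at the reactant end of the path, with S8-C1 at 2.92 Å (bond order 0.09).

The point at 99% of that stretch is not the path's end: its energy stands 2.8 kcal/mol above the minimum at the product end of the path. The step carries a reaction energy in electronic energy between the minima at the two ends of the path at B3LYP-D3(BJ)/def2-SVP in the gas phase that comes to 20.0 kcal/mol.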